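`C[Si](C)(C)C[N:1]1[CH2:6][CH2:9][C:8]1=O>>C[Si](C)(C)C[N:1]=[C:8]=O.[CH2:6]=[CH2:9]`

`CC(=O)c1ccc([N:1]2[CH2:6][CH2:9][C:8]2=O)cc1>>CC(=O)c1ccc([N:1]=[C:8]=O)cc1.[CH2:6]=[CH2:9]`

As drawn, from left to right, either reaction is a [2+2] cycloreversion of a beta-lactam to an alkene and an isocyanate.

What stays the same in both reactions is the core of the reactant: a beta-lactam, a cyclic amide whose four-membered ring holds one nitrogen and three carbons. Around this ring, N1 is bonded to the methylene carbon C6, C6 to the methylene carbon C9, C9 to the carbonyl carbon C8, and C8 to N1. In the (trimethylsilyl)methyl member and the 4-acetylphenyl member alike, C9-C8 breaks and C6-N1 breaks. C9-C6 rises to a double bond, giving ethene as one product of each reaction. N1-C8 also rises to a double bond, and C8 keeps its oxygen, giving an isocyanate as the other product. The one group that is changed stands directly on N1, an atom that loses its bond to C6. In the (trimethylsilyl)methyl member, N1 bears a methylene carbon bonded to a silicon atom with three methyl groups. In the 4-acetylphenyl member, N1 bears a benzene ring directly, with an acetyl group at the ring position opposite N1. Each group stays on N1 in the isocyanate, with its own bonds unchanged as drawn.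

Every barrier below is an electronic energy in the gas phase; both members' barriers are counted from the reactant at its lowest located minimum; no structure is optimised anew for either level: the geometries are those of B3LYP-D3(BJ)/def2-SVP; at 1.0 kcal/mol or less a gap counts as too close to call. At B3LYP-D3(BJ)/def2-SVP one finds a barrier of 60.9 kcal/mol for the (trimethylsilyl)methyl member and of 58.5 kcal/mol for the 4-acetylphenyl member: the 4-acetylphenyl member has the lower barrier, by 2.4 kcal/mol. For the (trimethylsilyl)methyl member the barrier at ωB97M-V/def2-TZVP is 62.5 kcal/mol, for the 4-acetylphenyl member it is 60.8 kcal/mol; between the two lies a gap of 1.7 kcal/mol, the 4-acetylphenyl member being the lower. The (trimethylsilyl)methyl member's barrier moves by +1.6 kcal/mol from B3LYP-D3(BJ)/def2-SVP to ωB97M-V/def2-TZVP, the 4-acetylphenyl member's by +2.3 kcal/mol: the gap (the 4-acetylphenyl member's barrier less the (trimethylsilyl)methyl member's) goes from -2.4 kcal/mol to -1.7 kcal/mol and so moves by 0.7 kcal/mol. Across 41 counted pairs of 32 reactions in this class, 2.3 kcal/mol is the median size of a barrier's move and 0.4 kcal/mol that of a gap's; eight of ten gaps move by 0.5 kcal/mol or less; where the gap is called at B3LYP-D3(BJ)/def2-SVP, in 12 pairs, the order holds at ωB97M-V/def2-TZVP in 7, turns in none and is too close to call in 5; this pair is one of those counted. Should a further pair of this class come up, what the gap is at B3LYP-D3(BJ)/def2-SVP serves as the estimate at ωB97M-V/def2-TZVP, and eight of ten stay within 0.5 kcal/mol of that; a barrier by itself moves by 2.3 kcal/mol in the median, at least twice as far as a gap (0.4 kcal/mol); these numbers are on the change of level alone, not on how true either level is. Here the gap moves by 0.7 kcal/mol, which is beyond the allowance of 0.5 kcal/mol; the order of the two holds, with the 4-acetylphenyl member the lower at B3LYP-D3(BJ)/def2-SVP as at ωB97M-V/def2-TZVP.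

How often such an estimate holds was counted on some computed cases of the class; for further cases it may hold less often.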